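The formyl member: `CO[C@H:8]1[CH:3]=[C:1](C=O)[C:9]1=O>>CO/[CH:8]=[CH:3]\[C:1](C=O)=[C:9]=O`. The benzyl member: `CO[C@@H:8]1[CH:3]=[C:1](Cc2ccccc2)[C:9]1=O>>CO/[CH:8]=[CH:3]\[C:1](Cc1ccccc1)=[C:9]=O`. As drawn, from left to right, either reaction is an electrocyclic ring opening of a cyclobutenone to a vinylketene. The single change between the two structures is the group on C1: the formyl member carries a formyl group there, and the benzyl member carries a benzyl group, a methylene joined to a phenyl ring. Each reactant is a four-membered carbon ring with a ketone and a ring double bond. Around the ring the atoms run C1, C3, C8, C9. C9 is the ketone carbon, C1 and C3 share the ring double bond, and C8 is the saturated ring carbon, bearing one hydrogen and a methoxy group. In both members C9-C8 breaks, and no bond is drawn as forming. C9-C1 rises to a double bond, C3-C8 rises to a double bond, and C1-C3 drops to a single bond. The varied group is attached to C1, which is bonded to C9, one end of the breaking bond; C1 is itself no end of that bond. Each product is an open chain, a vinylketene. In it C9 is the central ketene carbon, double-bonded to C1 and to its oxygen, C1 still bears the varied group, and C8 still bears the methoxy group. At 1.0 kcal/mol or less a gap counts as too close to call; both media use one set of geometries, optimised in the gas phase; the numbers compared are electronic energies at B3LYP-D3(BJ)/def2-SVP; either member's barrier starts from the reactant at its lowest located minimum. In the gas phase the calculation gives 28.5 kcal/mol for the formyl member and 32.6 kcal/mol for the benzyl member; the gap is 4.1 kcal/mol, and the lower barrier is the formyl member's. In a conductor-like polarizable continuum model of toluene, the formyl member has a barrier of 28.6 kcal/mol and the benzyl member one of 32.8 kcal/mol: the formyl member has the lower barrier, by 4.2 kcal/mol. Between the gas phase and the conductor-like model of toluene the two barriers move by +0.1 kcal/mol (the formyl member) and +0.2 kcal/mol (the benzyl member); the gap, the benzyl member's barrier less the formyl member's, goes from +4.1 kcal/mol to +4.2 kcal/mol: a move of 0.1 kcal/mol. Among 350 counted pairs that 307 reactions of the class form, the sizes of the moves have these medians: 0.8 kcal/mol for a barrier, 0.2 kcal/mol for a gap; for eight of ten gaps the move is 0.4 kcal/mol or less; of the 237 pairs whose gap is called in the gas phase, the order in the conductor-like model of toluene is the same in 224, the reverse in none and too close to call in 13; this pair is one of those counted. If a further pair of this class is in question, take the gap in the gas phase as the estimate of the gap in the conductor-like model of toluene, usually to within 0.4 kcal/mol; against a gap's 0.2 kcal/mol, a barrier's own median move is 0.8 kcal/mol: twice as much or more; how true the continuum model is lies outside these numbers. Here the gap moves by 0.1 kcal/mol, which is within the allowance of 0.4 kcal/mol; the order of the two holds, with the formyl member the lower in the gas phase as in the conductor-like model of toluene.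

How often such an estimate holds was counted on some computed cases of the class; for further cases it may hold less often.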